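`[BH3-:7][NH3+:6].FC(F)[C:8](c1ccccc1Cl)=[O:4]>>[BH2:7][NH2:6].FC(F)[C@H:8](c1ccccc1Cl)[OH:4]`

`[BH3-:7][NH3+:6].FC(F)[C:8](c1ccncc1)=[O:4]>>[BH2:7][NH2:6].FC(F)[C@@H:8](c1ccncc1)[OH:4]`

The two reactions shown share their class: either one, taken from left to right as drawn, is a transfer of two hydrogens from an amine borane to a carbonyl group.

One thing separates the two ketones: the aromatic ring on C8. The 2-chlorophenyl member has a benzene ring with a chlorine on the carbon next to the point of attachment; the 4-pyridyl member has a pyridine ring, tied to C8 through the ring carbon across from its nitrogen. On the left-hand side of each reaction stand the amine borane, with N6 and B7 bonded to each other, and the ketone, with C8 double-bonded to O4 and also bearing a difluoromethyl group. On the right-hand side stand the aminoborane, without H6 and H7, and a secondary alcohol. In both reactions H6-O4 and H7-C8 are new bonds, H6-N6 and B7-H7 are gone, and C8-O4 drops to a single bond. The formal charges on N6 and B7 of the left-hand side are absent on the right-hand side. The changed ring stands directly on C8, an atom whose bonds change, on both sides of each reaction. The chlorine and the pyridine nitrogen sit further off, on the ring itself, away from the named atoms.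

Lower means more negative or less positive, and a lower member is named only where the two differ by more than 1.0 kcal/mol; a reaction energy is, for both members, the difference between the separate, relaxed molecules of the two sides, left-hand side subtracted from right-hand side; the level B3LYP-D3(BJ)/def2-SVP and electronic energy are common to the four reaction energies; the four numbers rest on the structures optimised in the gas phase.

For the reaction energy in the gas phase the calculation returns -27.6 kcal/mol for the 2-chlorophenyl member and -24.5 kcal/mol for the 4-pyridyl member; the difference comes to 3.1 kcal/mol, and the lower value belongs to the 2-chlorophenyl member.

The 2-chlorophenyl member has a reaction energy of -21.6 kcal/mol in a conductor-like polarizable continuum model of toluene, the 4-pyridyl member one of -19.4 kcal/mol: the 2-chlorophenyl member is lower in reaction energy by 2.2 kcal/mol.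

Run the 4-pyridyl member's reaction forwards and the 2-chlorophenyl member's backwards, on paper: the energy of that exchange is the 4-pyridyl member's reaction energy less the 2-chlorophenyl member's.

The step from the gas phase to the conductor-like model of toluene changes the reaction energy of the 2-chlorophenyl member by +6.0 kcal/mol and that of the 4-pyridyl member by +5.1 kcal/mol; with its sign, the difference is +3.1 kcal/mol before and +2.2 kcal/mol after the change, 0.9 kcal/mol apart.

In this class, where 271 pairs of 249 reactions are counted, one reaction energy shifts by 5.8 kcal/mol and a pair's difference by 0.4 kcal/mol (median sizes); in eight pairs out of ten the difference changes by 0.7 kcal/mol at most; a lower member is named in the gas phase in 198 pairs; in the conductor-like model of toluene that member stays lower in 190, gives way in none, and the call is too close in 8; this pair was itself counted.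

On a further pair from this class, take the difference in the conductor-like model of toluene to be its value in the gas phase: within 0.7 kcal/mol of that value eight times out of ten; of the 198 ranked pairs the ranking survives in 190; the 0.4 kcal/mol of a difference compares with 5.8 kcal/mol for a reaction energy on its own: at least double; the counts compare one setting with the other and give no verdict on the continuum model.

The rule, applied to this pair, misses by 0.9 kcal/mol, outside the 0.7 kcal/mol allowed; the 2-chlorophenyl member stays the lower member, in the gas phase and in the conductor-like model of toluene.

How often such an estimate holds was counted on some computed cases of the class; for further cases it may hold less often.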